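Which groups sit at the reacting atoms of `Brc1ccc([NH2+:9][BH3-:6])cc1.C[C:5](C(F)(F)F)=[O:3]>>Brc1ccc([NH:9][BH2:6])cc1.C[C@H:5](C(F)(F)F)[OH:3]`?

As drawn, from left to right, this step is a transfer of two hydrogens from an amine borane to a carbonyl group.

What is the amine borane on the left? Its nitrogen N9 carries a benzene ring with bromine at the position opposite, two hydrogens, one of them H9, and the boron B6. B6 carries three hydrogens, one of them H6. The drawing puts a formal positive charge on N9 and a formal negative charge on B6.

What is the carbonyl compound beside it? It is a ketone. C5 is double-bonded to O3 and carries a methyl group and a trifluoromethyl group. Neither C5 nor O3 bears a hydrogen.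

Which bonds are new on the product side? H6-C5 forms, and H9-O3 forms.

Which bonds are gone? B6-H6 breaks, and H9-N9 breaks. H6 passes from boron to carbon, and H9 passes from nitrogen to oxygen. C5-O3 drops to a single bond.

What stands on the right? One product is an alcohol, in which O3 carries the former H9. C5 now has four different neighbours, namely O3, the former H6, the methyl group and the trifluoromethyl group, and it is drawn with one defined configuration.

The other product has N9 bonded to the aryl carbon, one hydrogen and B6, and B6 bonded to N9 and two hydrogens. Each of these two atoms has three neighbours, and neither bears a formal charge.

All energies are electronic energies in the gas phase; only the level of the energy changes: the geometries are those of B3LYP-D3(BJ)/def2-SVP; each reaction energy is taken between the separate, relaxed molecules of the two sides.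

The reaction energy of this step is -35.0 kcal/mol at M06-2X/def2-TZVP, -31.8 kcal/mol at ωB97M-V/def2-TZVP: the reaction energy shifts by +3.2 kcal/mol.

Within the class, over 296 counted steps, the median shift is +2.3 kcal/mol, with eight of ten between +2.0 kcal/mol and +2.7 kcal/mol; among those counted, this step lies over that span.

For a further step of this class, add 2.3 kcal/mol to its reaction energy at M06-2X/def2-TZVP to estimate the one at ωB97M-V/def2-TZVP, with a margin of 0.4 kcal/mol, as far as that span reaches from the median; the margin is on the shift between the two levels alone, not on how accurate either level is.

Applied to this step, the rule turns -35.0 kcal/mol into -32.7 kcal/mol (plus 2.3 kcal/mol); the value computed at ωB97M-V/def2-TZVP is -31.8 kcal/mol; 0.9 kcal/mol apart, outside the margin.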